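`O=[C:2]=[CH:9]F.COc1ccccc1[CH:1]=[O:7]`

Two new bonds have to be made, C9-C1 and C2-O7, and C9-C2 drops to a single bond and C1-O7 drops to a single bond. The whole change is written `O=[C:2]=[CH:9]F.COc1ccccc1[CH:1]=[O:7]>>COc1ccccc1[C@H:1]1[C@H:9](F)[C:2](=O)[O:7]1`. One partner is fluoroketene, `O=[C:2]=[CH:9]F`. Its C2 is bonded to a single oxygen atom by one double bond and to C9 by another, and it carries no further group. C9 carries one fluorine and one hydrogen, so the fluorine sits directly on a reacting atom. The other partner is ortho-methoxybenzaldehyde, `COc1ccccc1[CH:1]=[O:7]`. Its C1 is the aldehyde carbon: it is doubly bonded to O7 and carries one hydrogen and the benzene ring. The methoxy group stands on the ring carbon next to the one that holds C1, and so it is attached to neither reacting atom directly. The product is `COc1ccccc1[C@H:1]1[C@H:9](F)[C:2](=O)[O:7]1`. It contains a four-membered ring made of three carbons and one oxygen. Going round this ring, the atoms run C1, C9, C2, O7 and back to C1. C2 keeps its other oxygen as a carbonyl group outside the ring, and together with O7 this makes the ring a cyclic ester. C9 still bears its fluorine and its hydrogen. C1 still bears its hydrogen and the benzene ring, with the methoxy group in its original place on that ring. The fluorine and the aryl group therefore stand on neighbouring ring carbons. C1 had three neighbours in the aldehyde and has four in the product, and C9 likewise goes from three neighbours to four. Each of these two carbons carries four different substituents in the product, and the drawn structure gives a configuration for both.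

For this reaction's class there is a card, counted over 40 reactions that we computed ourselves; as drawn, each is a [2+2] cycloaddition of a ketene with a carbonyl compound to a beta-lactone, and each has a path that joins its two ends; all of them pair a monosubstituted ketene with an aromatic aldehyde; the same holds of this reaction, which is not one of them. A barrier counts from the separated molecules; all energies are electronic, at ωB97M-V/def2-TZVP//B3LYP-D3(BJ)/def2-SVP in the gas phase. The card's median barrier, 19.0 kcal/mol, serves as the estimate for this reaction; eight of ten of the card's barriers lie between 12.4 kcal/mol and 24.0 kcal/mol. As an estimate for a member left out, the median of the others has a mean absolute error of 3.7 kcal/mol; for 30% of the members it lies within two kcal/mol. This reaction's barrier from the calculation itself is 8.1 kcal/mol. That lies under the lower end of the span of the card's middle eight tenths. The estimate came out 10.9 kcal/mol too high, a miss larger than the card's mean error of 3.7 kcal/mol. At the saddle point, C9-C1: between 2.45 Å and 2.60 Å in eight of ten of the card's reactions, 2.54 Å in their median, which is the estimate, 2.65 Å in the calculation, 0.11 Å apart; C2-O7: between 1.62 Å and 1.78 Å in eight of ten of the card's reactions, 1.70 Å in their median, which is the estimate, 1.72 Å in the calculation, 0.02 Å apart. Of the two forming bonds, estimate and calculation have the same one as the longer: C9-C1. Judged by how far the bond changes have come, the transition state is early.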